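In `[H]/N=[C:1](/[C-:7]=[O+:3]\[H])\[CH:5]=C/C>>C/C=[CH:5]\[C:7]([OH:3])=[C:1]=N`, which bonds change, what barrier does the step carry, and what allowance does a next step of its kind need?

C7-C5 has to be made and C5-C1 has to be broken. Sorted by what happens to the bonds, this step stands with steps that start from one molecule, from a public data set, recomputed alike, in which likewise a carbon-carbon bond forms, a carbon-carbon bond breaks, a carbon-carbon single bond becomes a double bond and a carbon-oxygen double bond becomes a single bond. Of a structure only the changing bonds, and which of them have an atom in common, decide on membership; 10 non-hydrogen atoms is the largest member's size.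

Start with the one molecule on the left. C1 carries a double bond to a nitrogen that bears one hydrogen, a single bond to C7 and a single bond to C5. C5 belongs to a propenyl group: it bears one hydrogen and a double bond to a carbon that carries a methyl group. C7 carries the formal negative charge and bears nothing beyond C1 and O3. O3 is double-bonded to C7, carries the formal positive charge and bears one hydrogen. The propenyl group passes from C1 to C7, attached through C5. C7-O3 drops to a single bond and C7-C1 rises to a double bond. At the saddle point C1, C5 and C7 form a ring of three atoms, with O3 outside it. The product is a neutral molecule: C7 now bears the propenyl group and a hydroxy group, and C1 bears two double bonds, one to C7 and one to the nitrogen.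

Gas phase, electronic energies, barriers from the minimum at the reactant end of the path; the geometries come from B3LYP-D3(BJ)/def2-SVP. This step's barrier is 28.1 kcal/mol at B3LYP/def2-SVP and 28.0 kcal/mol at B3LYP-D3(BJ)/def2-SVP: it moves by -0.1 kcal/mol. That move has a median of +0.1 kcal/mol in its class (62 steps computed alike) and runs from -0.1 kcal/mol to +0.5 kcal/mol in eight of ten: this step lies at the lower edge of that span. The class's median move is small, +0.1 kcal/mol, so it is the allowance that counts; what carries over to a next step computed alike is the barrier at B3LYP/def2-SVP plus the class's median, with an allowance of 0.4 kcal/mol, as an estimate of the barrier at B3LYP-D3(BJ)/def2-SVP: eight of ten or more of the counted steps lay inside. This step's own barriers, 28.1 kcal/mol at B3LYP/def2-SVP and 28.0 kcal/mol at B3LYP-D3(BJ)/def2-SVP, differ by 0.1 kcal/mol; once the median is added the distance is 0.2 kcal/mol (the sum: 28.2 kcal/mol): within the allowance; on this step the median added makes the miss larger, not smaller. This step is itself among the 62 steps counted.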